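`O=C(O[C@H]1[C@@H](c2cc(O)c(O)c(OC[CH:1]=[CH2:5])[c:7]2)Oc2cc(O)cc(O)c2[C@@H]1SCCO)c1cc(O)c(O)c(O)c1`

How high is the barrier to joining C7 to C5, and how far apart do those two atoms stand at the saddle point? We put the step on the board: `O=C(O[C@H]1[C@@H](c2cc(O)c(O)c(OC[CH:1]=[CH2:5])[c:7]2)Oc2cc(O)cc(O)c2[C@@H]1SCCO)c1cc(O)c(O)c(O)c1>>O=C(O[C@H]1[C@@H](c2cc(O)c(O)c3[c:7]2[CH2:5][CH:1]CO3)Oc2cc(O)cc(O)c2[C@@H]1SCCO)c1cc(O)c(O)c(O)c1`. On the left, C7 is a ring carbon with the unpaired electron and no hydrogen. One neighbour of C7 carries the oxygen of the allyl group; the other neighbour links this ring to the rest of the molecule. From that oxygen we walk along a methylene to C1, which is doubly bonded to the terminal carbon C5. The reaction is a six-membered ring closure by an aryl radical onto an allyl group. Reading the two sides, C5-C7 is the one new bond, and C5-C1 falls to a single bond. Nothing breaks as drawn, and on the right the unpaired electron sits on C1.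

Two questions now stand on the board. How close is C5 to C7 at the transition state? How much has the double bond between C5 and C1 stretched there? The computation finds a C5-C1 length of 1.32 Å at the path's reactant end. Next to it we set a C5-C7 distance of 2.33 Å in the transition state and a C5-C1 distance of 1.35 Å in the transition state. On the right-hand side of the board we have C5-C7 of length 1.51 Å at the product end of the path and a C5-C1 distance of 1.48 Å in the path's last minimum.

That leaves the energy: how high is the transition state, and where does the step come out? We now fix the setting: gas-phase electronic energy, with barriers measured from the starting minimum. A neural network potential named OrbMol v2 gave the energies and coordinates. On this footing the computation returns a barrier of 5.8 kcal/mol. For the step as a whole we have a -38.2 kcal/mol reaction energy from start to end of the path. The path started from a single initial conformer. The potential stands in for ωB97M-V in def2-TZVPD.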